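Only hydrogen sits on the two ends of `[CH:5]#[N+:4][NH-:3]`: one on C5 and one on N3, which bears the negative formal charge, while the central N4 bears the positive one. In `C/[CH:2]=[CH:7]/CO` a methyl group stands on C2 and a hydroxymethyl group on C7, drawn trans across the double bond. The product drawn is `C[C@H:2]1[CH:5]=[N:4][NH:3][C@@H:7]1CO`. As drawn, from left to right, this step is a 1,3-dipolar cycloaddition of a nitrile imine to an alkene. Two bonds form: C5-C2 joins the carbon end of the nitrile imine to the alkene carbon bearing the methyl group, and N3-C7 joins its nitrogen end to the carbon bearing the hydroxymethyl group. The C5-N4 triple bond drops to a double bond, and C2-C7 drops to a single bond. The product ring has five members as drawn: C2, C5, N4, N3 and C7. In the product C2 and C7 are stereocentres, each with one hydrogen, and no atom carries a formal charge. A solvent model enters by single points alone, on the geometries optimised in the gas phase; barriers are told in electronic energy, at B3LYP-D3(BJ)/def2-SVP; every barrier is taken from the separated molecules. From the gas phase to a conductor-like polarizable continuum model of acetonitrile this step's barrier goes from 4.9 kcal/mol to 8.2 kcal/mol; that makes a shift of +3.3 kcal/mol. Across the 217 steps counted in this class, the same change of medium shifts the barrier by +2.2 kcal/mol in the median, and by +1.4 kcal/mol to +3.0 kcal/mol in eight of ten; this step belongs to those counted and lies above that span. Should a further step of the class come up, its barrier in the gas phase plus 2.2 kcal/mol stands for the one in the conductor-like model of acetonitrile; the margin that goes with the estimate is 0.8 kcal/mol, the span's greatest distance from the median; the margin speaks of the shift alone and leaves open whether the continuum model is right. This step's barrier by the rule is 4.9 kcal/mol plus 2.2 kcal/mol, which is 7.1 kcal/mol, and the calculation in the conductor-like model of acetonitrile has 8.2 kcal/mol, a distance of 1.1 kcal/mol, outside the margin; with nothing added the gap would be 3.3 kcal/mol.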